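How high is the barrier for moving the acid carbon from carbon to nitrogen in this molecule, and how close does a forecast from the structures alone come?

Let us begin with what the forecaster had in front of it and what it lacked. It could see the drawn structures, the list of bonds that change, the level and the medium, and it knew what was being asked; it saw no number of the calculation. The reaction as drawn is `C/[N:3]=[C:6](\O)[C:7](=O)[C:5](=O)O>>C[N:3]([C:5](=O)O)[C:6](O)=[C:7]=O`.

Read the left side atom by atom. N3 carries the methyl group and a double bond to C6. C6 also carries a hydroxy group and is bonded to C7, a ketone carbon. C7 is bonded to C5, the carbon of the carboxylic acid group. On the right side C5 is bonded to N3, so the acid group has changed its neighbour: C5-N3 forms and C5-C7 breaks. C6-N3 drops to a single bond and C6-C7 rises to a double bond, while C7 keeps its oxygen. N3 now carries three carbons: the methyl carbon, C5 and C6. The reacting atoms C5, C7, C6 and N3 form a ring of four atoms at the transition state.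

Anyone can read that much off the drawing. Now comes the forecaster's reasoning. The forecaster pictured C5 passing from C7 to N3 within that ring. It reasoned that a ring of four atoms would be awkward for the orbitals, and it expected the barrier to carry that cost. The forecaster judged the product to be a high-energy arrangement beside the conjugated reactant, and it expected the step to cost energy overall. It concluded that the transition state should lie closer to the product. It expected the new C5-N3 bond to be fairly well developed at that point and the old C5-C7 bond to be stretched considerably. It expected C5-N3 to be the shorter of the two, with both still partial bonds.

Now to the calculation, and the height of the climb comes first. Unless something else is named, an energy here is an electronic energy at ωB97M-V/def2-TZVP on geometries from B3LYP-D3(BJ)/def2-SVP in the gas phase, and a barrier is counted from the minimum at the reactant end of the path. The barrier in electronic energy above the minimum at the reactant end of the path in the gas phase, always with the saddle point and the minima on both sides as optimised at B3LYP-D3(BJ)/def2-SVP, comes to 56.1 kcal/mol at B3LYP-D3(BJ)/def2-SVP, 59.8 kcal/mol at M06-2X/def2-TZVP and 59.5 kcal/mol at ωB97M-V/def2-TZVP. The blind forecast of 48.0 kcal/mol for the barrier in electronic energy above the minimum at the reactant end of the path at ωB97M-V/def2-TZVP//B3LYP-D3(BJ)/def2-SVP in the gas phase lies 11.5 kcal/mol under the calculated value. For the other end of the path, the computed value is a 7.1 kcal/mol reaction energy in electronic energy between the minima at the two ends of the path at ωB97M-V/def2-TZVP//B3LYP-D3(BJ)/def2-SVP in the gas phase.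

Next comes the saddle point itself, which the calculation identifies by a single imaginary frequency of 532i cm-1. Start with the bond that is being made. In the product it settles at C5-N3 at 1.37 Å at the product end of the path. The optimised saddle point has C5-N3 at 1.50 Å at the transition state. The forecast of 1.85 Å for C5-N3 is 0.35 Å longer than the calculated value.

Over on the leaving side, the path begins with C5-C7 at 1.54 Å at the reactant end of the path, and the computed saddle point holds C5-C7 at 2.21 Å at the transition state. The forecast of 2.05 Å for C5-C7 is 0.16 Å shorter than the calculated value.

The motion along the imaginary mode divides between these two bonds: C5-N3 makes up 13% of the stretching of the two forming and breaking bonds in the imaginary mode, and C5-C7 makes up 87% of the stretching of the two forming and breaking bonds in the imaginary mode.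

What about the electrons? Charges are IAO charges and bond orders are Wiberg bond orders in the IAO basis, at B3LYP-D3(BJ)/def2-SVP. The nitrogen starts with a charge of -0.31 e on N3 at the reactant end of the path and reaches a charge of -0.14 e on N3 at the transition state. The ketone carbon starts with a charge of 0.32 e on C7 at the reactant end of the path and reaches a charge of 0.11 e on C7 at the transition state. The migrating carbon starts with a charge of 0.50 e on C5 at the reactant end of the path and reaches a charge of 0.53 e on C5 at the transition state.

How far have the bonds come? The saddle point holds a bond order of 0.82 for C5-N3 beside a bond order of 0.27 for C5-C7. The remaining two changing bonds come in with a bond order of 1.04 for C6-C7 and a bond order of 1.38 for C6-N3. Measured against both ends of the path, C5-N3 has made 71% of its change in bond order, and C5-C7 has made 71% of its change in bond order. As for where this saddle point lies on the path, the blind forecast that the transition state would be late holds: this is a late transition state.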